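The step as drawn is `C/[CH:5]=[N+:4](/C)[O-:6].CS(=O)(=O)/[N:2]=[CH:3]/C>>CS(=O)(=O)[N:2]1[C@H:5](C)[N:4](C)[O:6][C@@H:3]1C`. On its left stand two open-chain molecules, each with one carbon-nitrogen double bond and each with a methyl group and a hydrogen on the carbon of that bond.

In `C/[CH:5]=[N+:4](/C)[O-:6]`, C5 carries the hydrogen and the methyl group and is double-bonded to N4. N4 bears another methyl group and also O6. As drawn, N4 has a formal positive charge, and O6, bonded to nothing else, has a formal negative charge.

In `CS(=O)(=O)/[N:2]=[CH:3]/C`, C3 carries the hydrogen and the methyl group and is double-bonded to N2. N2 has no hydrogen. It bears a sulfonyl group instead: a sulfur with two doubly bonded oxygens and a methyl group of its own. That sulfur stands next to the reacting atom N2, and none of its bonds changes in this step.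

As drawn, from left to right, this step is a 1,3-dipolar cycloaddition of a nitrone to an imine.

Which atoms meet? C5 of the one molecule joins N2 of the other, so C5-N2 forms. O6 joins C3, so O6-C3 forms. These are the two new bonds of the step, and no bond breaks as drawn.

What happens to the two double bonds? C5-N4 drops to a single bond, and N2-C3 drops to a single bond. The formal charges of the left side are gone as well: the product is drawn neutral.

What does each carbon bear at the end? C5 holds its hydrogen, its methyl group, N4 and N2, which makes four different neighbours. C3 holds its hydrogen, its methyl group, O6 and N2, again four different neighbours. Both carbons are stereocentres in the product as drawn.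

What does the product look like as a whole? `CS(=O)(=O)[N:2]1[C@H:5](C)[N:4](C)[O:6][C@@H:3]1C` is a ring of five atoms, reading round it N2, C5, N4, O6 and C3, with C3 closing back onto N2. The link between nitrogen and oxygen stays in place inside the ring, and N4 keeps its methyl group. N2 keeps its sulfonyl group and now has two ring carbons as neighbours.

What shape does the transition state take? It is the endo shape.

At B3LYP-D3(BJ)/def2-SVP in the gas phase: electronic energies, counted from the complex of the two partners; a bond's progress is the share made of its change in Wiberg bond order between the path's two ends. This step's barrier is 10.9 kcal/mol and its reaction energy -10.1 kcal/mol. At the saddle point C5-N2 measures 2.22 Å (bond order 0.28) and O6-C3 measures 1.69 Å (bond order 0.62). There the two forming bonds have come 47% of their way on the mean; in its class, 39 steps computed alike, the median is 44% and eight of ten lie between 39% and 47%: this step lies at the upper edge of that span, within a point of its end. Of these steps the half with a reaction energy of -12.6 kcal/mol or under has its saddle points at a median of 43%, the other half at 46%: in this class the bonds have come less far at the saddle points of the more downhill steps; this step is of the less downhill half. Beside two other classes computed alike, from the most downhill on, each with its median reaction energy and the median of how far the bonds have come at its saddle points: 229 steps of the kind a diimide reduction of an alkene: -71.4 kcal/mol, 21%; this step's own class, 39 steps: -12.6 kcal/mol, 44%; 697 steps of the kind an electrocyclic ring opening of a cyclobutenone to a vinylketene: -1.1 kcal/mol, 59%. A next step of this step's class has 5 points to allow for around the class's median: eight of ten or more of its steps keep within that; less far the more downhill that next step is.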